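Notes to self on the cracking of `C1COCOC1`. What the forecaster could see: the drawn structures, the list of bonds that change, the level and the medium. What it could not see: any energy, any length, any bond order from the calculation.

The structures first. The labelled reaction is `[O:6]1[CH2:3][O:4][CH2:9][CH2:5][CH2:1]1>>[CH2:1]=[CH2:5].[O:6]=[CH2:3].[O:4]=[CH2:9]`. The reactant is a saturated ring of six atoms, with two oxygens, O6 and O4, both joined to the methylene C3. Three ring bonds go: C5-C9 breaks, C1-O6 breaks, C3-O4 breaks. The three ring bonds in between stay, and each becomes the double bond of one fragment. That leaves three fragments: `[CH2:1]=[CH2:5]` from C1 and C5, `C=O` from O6 and C3, and `C=O` from O4 and C9. The reacting atoms are the six ring atoms themselves.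

Now the forecast. The forecaster reasoned that strong single bonds would have to be traded for the second bonds of three double bonds. It reasoned that the ring should have nothing stored up to give back, so the barrier should lie above the reaction energy. That is how it arrived at its guess for the barrier. On the geometry, the forecaster thought that the three breaking bonds should stretch unevenly. The forecaster argued that a lone pair on O6 could start to feed the growing double bond at C3 while C3-O4 stretches, so that C3-O4 should be the weakest bond. The forecaster therefore expected C3-O4 to be the most stretched of the three at the transition state. C1-O6 was thought to have no such help, and the forecaster expected it to be stretched less. On the position, the forecaster reasoned that the stretches should be only somewhat past the midpoint, so its guess was a central transition state.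

Then the calculation. For the course of the path, along the path the bonds change in one stage. The saddle point carries a single imaginary frequency of 615i cm-1. At the start the calculation gives C1-O6 measuring 1.42 Å at the reactant end of the path and C3-O4 measuring 1.40 Å. The saddle point has C5-C9 at 2.06 Å and C1-O6 at 2.09 Å and C3-O4 at 1.86 Å at the transition state. For the two carbon-oxygen bonds, C3-O4 at the transition state, 1.86 Å, is shorter than C1-O6, 2.09 Å.

A convention before the bond orders: bond orders are Wiberg bond orders in the IAO basis and charges are IAO charges, at B3LYP-D3(BJ)/def2-SVP. The calculation gives a bond order of 0.43 for C5-C9 at the transition state, a bond order of 0.30 for C1-O6 and a bond order of 0.42 for C3-O4. The three bonds that stay in the fragments show a bond order of 1.49 for C5-C1, a bond order of 1.54 for O6-C3 and a bond order of 1.47 for O4-C9. As an average, the three breaking bonds have made 63% of their change in bond order on average.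

The last question is how high the saddle point lies. Convention for energies: unless something else is named, an energy here is an electronic energy at ωB97M-V/def2-TZVP on geometries from B3LYP-D3(BJ)/def2-SVP in the gas phase, and a barrier is counted from the minimum at the reactant end of the path. The calculation gives a barrier of 82.2 kcal/mol in electronic energy above the minimum at the reactant end of the path at ωB97M-V/def2-TZVP//B3LYP-D3(BJ)/def2-SVP in the gas phase. For the whole step it gives a reaction energy of 44.8 kcal/mol in electronic energy between the minima at the two ends of the path at ωB97M-V/def2-TZVP//B3LYP-D3(BJ)/def2-SVP in the gas phase.

Verdicts, item by item. On the height: the blind forecast of 68.0 kcal/mol for the barrier in electronic energy above the minimum at the reactant end of the path at ωB97M-V/def2-TZVP//B3LYP-D3(BJ)/def2-SVP in the gas phase came out 14.2 kcal/mol too low. On where the saddle point sits: the blind forecast that the transition state would be central does not hold: the transition state is late. On the ordinary ether bond: the blind forecast of 1.95 Å for C1-O6 at the transition state came out 0.14 Å too short, which counts as a hit. On the bond at the carbon between the two oxygens: the forecast of 2.15 Å for C3-O4 came out 0.29 Å too long.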